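Groups around the reacting atoms, as drawn: `CCC[C-:2]([CH:5]=[CH2:3])[N+:1]#[C:4]C>>CCC[C:2]1=[CH:5][CH2:3][C:4](C)=[N:1]1`. The carbanion carbon C2 bears a propyl group and a vinyl group, whose inner carbon is C5 and whose methylene end is C3. C2 is also bonded to N1, and N1 is triple-bonded to the nitrile carbon C4, which bears a methyl group. The reactant is an open chain with two formal charges, minus on C2 and plus on N1. C4-C3 forms, the one new bond of the step. In the same step C5-C3 drops to a single bond, C2-C5 rises to a double bond, and the triple bond from nitrogen to C4 becomes a double bond. The product is an uncharged five-membered ring with one nitrogen in it, and C3 is now its methylene.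

For this reaction's class there is a card (a summary in numbers, counted over reactions of one class), made from 42 reactions that we computed ourselves; as drawn, each is a 1,5-electrocyclisation of a C-vinyl nitrile ylide; without exception they start from a C-vinyl nitrile ylide with methyl on the nitrile carbon and a second group on the carbanion carbon. Electronic energies throughout, at ωB97M-V/def2-TZVP//B3LYP-D3(BJ)/def2-SVP in the gas phase; barriers are measured from the minimum at the reactant end of the path. On the card the middle eight tenths of the barriers run from 7.8 kcal/mol to 9.3 kcal/mol, around a median of 8.9 kcal/mol. The card's test on itself: each member is left out in turn and given the median of the others; the mean absolute error is 0.4 kcal/mol, and 98% of the estimates lie within two kcal/mol. This reaction's own estimate, made without it, is 8.9 kcal/mol. This reaction's calculated barrier is 9.3 kcal/mol. This reaction's barrier falls at the upper edge of the span of eight of ten of the card's barriers, within 0.1 kcal/mol of that end. The estimate stands 0.4 kcal/mol too low, which is about as large as the 0.4 kcal/mol that the card errs by on the mean. At the saddle point, C4-C3 spans 2.41 Å to 2.47 Å over the card's middle eight tenths, is estimated at 2.43 Å and calculated at 2.44 Å.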